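In `CC(=O)[CH:5]=[N+:2]=[N-:8].COC[N:4]=[CH2:7]>>COC[N:4]1[N:8]=[N:2][C@@H:5](C(C)=O)[CH2:7]1`, the bonds to be made are C5-C7 and N8-N4, and C5-N2 and C7-N4 each drop to a single bond. As drawn, from left to right, this step is a 1,3-dipolar cycloaddition of a diazo compound to an imine. The diazo compound, `CC(=O)[CH:5]=[N+:2]=[N-:8]`, holds the chain of C5, N2 and N8. C5 carries one hydrogen and an acetyl group, attached through the carbonyl carbon; N2 bears the formal positive charge, and the terminal N8 bears the formal negative charge. The imine, `[CH2:7]=[N:4]COC`, has a methylene end at C7, with two hydrogens, and its nitrogen N4 carries a methoxymethyl group. The product, `COC[N:4]1[CH2:7][C@H:5](C(C)=O)[N:2]=[N:8]1`, is new in its five-membered ring of N4, N8, N2, C5 and C7, and it has no formal charges. In that ring C5 is a stereocentre bearing the acetyl group and one hydrogen, C7 is a methylene group between C5 and N4, N4 keeps the methoxymethyl group, and N8 and N2 are a double-bonded pair of nitrogens. Gas phase, electronic energies, barriers from the separated molecules; the geometries come from B3LYP-D3(BJ)/def2-SVP. From B3LYP-D3(BJ)/def2-SVP to ωB97M-V/def2-TZVP this step's barrier goes from 16.0 kcal/mol to 18.4 kcal/mol: by +2.4 kcal/mol. Among the 68 steps of its class computed alike the median move is +3.1 kcal/mol; between +2.0 kcal/mol and +4.2 kcal/mol lie eight of ten: this step lies inside that span. The barrier at ωB97M-V/def2-TZVP of a next step computed alike is estimated by its barrier at B3LYP-D3(BJ)/def2-SVP with the class's median added, give or take 1.1 kcal/mol: among the steps counted the allowance covered eight of ten or more. By themselves this step's two barriers differ by 2.4 kcal/mol; after the median is added the sum, 19.1 kcal/mol, stands 0.7 kcal/mol away, within the allowance. This step does not belong to the 68 steps counted.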